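The forecaster could see the drawn structures, the list of bonds that change, and the kind of calculation asked for. It could see no energy, no length and no bond order from the calculation itself.

What do the structures say? The reactant `[CH2:5]=[C:6](N)/[C:4](C)=[CH:3]\C` holds a chain of four carbon atoms, C5, C6, C4 and C3, drawn with two double bonds. C6 carries the amino group, C4 a methyl group, C3 another methyl group, and C5 is a methylene end. In the product `C[C:4]1=[C:6](N)[CH2:5][C@H:3]1C` the two ends of the chain are joined. C3-C5 forms, so a ring of four atoms closes. C6-C5 drops to a single bond, C4-C3 drops to a single bond, and C6-C4 rises to a double bond.

How high would the climb be? The forecaster reasoned that bending an open chain of this kind into a small ring should be costly. It thought the amino group might help the two ends meet, and it expected the methyl groups to push the other way. Its guess for the barrier should therefore stand close to what it assumed for simple chains of this kind.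

Where on the path would the saddle point lie? The forecaster expected the closure to cost energy overall. It reasoned that the transition state should then look like the product, and it guessed a late one. It expected the distance between C3 and C5 to be short there in keeping with that.

Now the calculation, geometry before energy. A word on terms: by bond order is meant the Wiberg bond order in the IAO basis, by charge the IAO charge, at B3LYP-D3(BJ)/def2-SVP. The saddle point shows C3-C5 at 2.20 Å at the transition state, and the ring once closed has C3-C5 at 1.57 Å at the product end of the path. The calculation gives C3-C5 with a bond order of 0.56 at the transition state, beside C6-C5 with a bond order of 1.30, C6-C4 with a bond order of 1.43 and C4-C3 with a bond order of 1.34. As a measure of progress, C3-C5 has made 56% of its change in bond order. On the course of events, along the path the bonds change in one stage.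

How high is the saddle point? On the convention, barriers are counted from the minimum at the reactant end of the path; unless something else is named they are given in electronic energy, in the gas phase, at ωB97M-V/def2-TZVP//B3LYP-D3(BJ)/def2-SVP. The calculation gives a barrier of 45.2 kcal/mol in electronic energy above the minimum at the reactant end of the path at ωB97M-V/def2-TZVP//B3LYP-D3(BJ)/def2-SVP in the gas phase. Across the three methods, the same saddle point gives a barrier in electronic energy above the minimum at the reactant end of the path in the gas phase of 43.3 kcal/mol at B3LYP-D3(BJ)/def2-SVP, 46.5 kcal/mol at M06-2X/def2-TZVP and 45.2 kcal/mol at ωB97M-V/def2-TZVP. For the balance between the two minima it gives a reaction energy of 3.5 kcal/mol in electronic energy between the minima at the two ends of the path at ωB97M-V/def2-TZVP//B3LYP-D3(BJ)/def2-SVP in the gas phase.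

What became of the guesses? On the height: the blind forecast of 40.0 kcal/mol for the barrier in electronic energy above the minimum at the reactant end of the path at ωB97M-V/def2-TZVP//B3LYP-D3(BJ)/def2-SVP in the gas phase came out 5.2 kcal/mol too low. On the place of the saddle point along the path: the blind forecast that the transition state would be late does not hold: the saddle point is central. On the new bond: the blind forecast of 2.15 Å for C3-C5 at the transition state came out 0.05 Å too short, which counts as a hit.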